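The question: how high is the barrier of the step `COC(=O)Oc1ccc([C:3]#[N+:9][S-:7])cc1.[CH:6]#[CH:1]>>COC(=O)Oc1ccc(-[c:3]2[n:9][s:7][cH:1][cH:6]2)cc1`, and what does its transition state look like?

The forecaster reasoned that the nitrile sulfide was weakly bound and high in energy, so the barrier should be low. As drawn, from left to right, this step is a 1,3-dipolar cycloaddition of a nitrile sulfide to an alkyne. Partner A is `COC(=O)Oc1ccc([C:3]#[N+:9][S-:7])cc1`, which bears C3, S7 and N9, and partner B is `[CH:6]#[CH:1]`, which bears C1 and C6. In partner A a benzene ring hangs on C3 and bears a methyl carbonate group para to it. C3 is triple-bonded to N9, which has a positive formal charge, and N9 carries S7, which has a negative one. Partner B is two carbons joined by a triple bond, each with one hydrogen. C3 and S7 are the two ends of a three-atom chain, and C6 and C1 are the two ends of the triple bond. Two bonds form, C3-C6 and S7-C1. The product carries a five-membered ring with nitrogen and sulfur side by side.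

The forecaster judged that partner B carried no activating substituent, so it expected a barrier at the low end, a mistaken inference, since the lack of such a substituent tends to raise the barrier. The forecaster argued that carbon-carbon bonds were intrinsically shorter than carbon-sulfur bonds, so it expected a tight C3-C6 contact at the transition state. S7-C1 should stay stretched well past its final length because soft, diffuse sulfur should begin bonding at long range. A low barrier and a strong energy release should place the transition state early, with a shape close to the separated partners.

Now the saddle point itself. The calculation locates one with a single imaginary frequency of 386i cm-1, and the path has a single stage. The new ring in its finished form has a C3-C6 distance of 1.44 Å at the product end of the path and an S7-C1 distance of 1.72 Å. The carbon-carbon contact at the saddle point comes out as a C3-C6 distance of 2.28 Å at the transition state. The forecast of 2.20 Å for C3-C6 was 0.08 Å too short, which counts as a hit. The sulfur end of the new ring shows an S7-C1 distance of 2.76 Å. The forecast of 2.55 Å for S7-C1 was 0.21 Å too short. Of the stretching of the two forming bonds in the imaginary mode, C3-C6 makes up 77%.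

How far have the bonds come at that point? For this question, by bond order is meant the Wiberg bond order in the IAO basis, by charge the IAO charge, at B3LYP-D3(BJ)/def2-SVP. The bond order of C3-C6 at the transition state, 0.24, and that of S7-C1, 0.23, are about the same. The two old multiple bonds stand at a C3-N9 bond order of 2.15 at the transition state and a C6-C1 bond order of 2.70. C3-C6 has made 20% of its change in bond order, and S7-C1 has made 18% of its change in bond order. On average the two forming bonds stand at 19% of their change in bond order, and at the transition state, C3-C6 and S7-C1 are about equally far along. The blind forecast that the transition state would be early holds: the transition state is early.

How much charge has moved by then? Between the two molecules, partner A has given up 0.04 e of charge at the transition state, and partner B has taken up 0.04 e of charge at the transition state. On the sulfur atom the calculation has S7 with a charge of -0.10 e at the reactant end of the path and S7 with a charge of 0.03 e at the transition state. Among the frontier orbitals, the gap from the HOMO of partner A to the LUMO of partner B at B3LYP-D3(BJ)/def2-SVP, 6.6 eV, is larger than the gap from the HOMO of partner B to the LUMO of partner A at B3LYP-D3(BJ)/def2-SVP, 6.0 eV.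

What remains is the energy. What follows is electronic energy at ωB97M-V/def2-TZVP on geometries from B3LYP-D3(BJ)/def2-SVP in the gas phase wherever nothing else is named, with each barrier counted from the complex of the two partners. Split into the cost of bending each molecule and the attraction between them, the climb reads as follows in one clause: the 12.9 kcal/mol of electronic energy to distort partner A, the 5.5 kcal/mol of electronic energy to distort partner B and the electronic interaction energy of -11.9 kcal/mol between them add up to the barrier of 6.5 kcal/mol in electronic energy above the separated molecules at B3LYP-D3(BJ)/def2-SVP in the gas phase. As a check on the medium, going from the gas phase to the SMD (solvation model based on density) continuum model of toluene at B3LYP-D3(BJ)/def2-SVP, in electronic energy, raises the barrier, counted from the separated molecules, by 1.5 kcal/mol, and going from the gas phase to the SMD (solvation model based on density) continuum model of acetonitrile at B3LYP-D3(BJ)/def2-SVP, in electronic energy, raises the barrier, counted from the separated molecules, by 2.1 kcal/mol. Measured from the complex, the step has a barrier of 12.8 kcal/mol in electronic energy above the complex of the two partners at B3LYP-D3(BJ)/def2-SVP in the gas phase. Keep basis-set superposition in mind: with a double-zeta basis, partners that sit close use each other's basis functions, so the complex and the saddle point both come out a few kcal/mol too low relative to the separated molecules. For the whole step the calculation has a reaction energy in electronic energy between the minima at the two ends of the path at ωB97M-V/def2-TZVP//B3LYP-D3(BJ)/def2-SVP in the gas phase that comes to -83.4 kcal/mol. The answer to the question of height is a barrier of 15.4 kcal/mol in electronic energy above the complex of the two partners at ωB97M-V/def2-TZVP//B3LYP-D3(BJ)/def2-SVP in the gas phase. The blind forecast of 11.5 kcal/mol for the barrier in electronic energy above the complex of the two partners at ωB97M-V/def2-TZVP//B3LYP-D3(BJ)/def2-SVP in the gas phase was 3.9 kcal/mol too low.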